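Start with what the forecaster could see, and what it could not. It saw the two drawn structures, `CNc1cc[nH]n1` and `CNC1=[C+]CN[N-]1`, and the list of bonds that change. It saw no energy, no length and no frequency. You are in the same position for the next minute, so look at the labelled reaction: `CNc1n[nH:3][cH:6][cH:7]1>>CNC1=[C+:7][CH2:6][NH:3][N-]1`.

What happens on paper? H7 sits on the ring carbon C7, and C6 is the neighbouring ring carbon, the one bonded to N3. C7-H7 breaks and C6-H7 forms. The three reacting atoms, H7, C6 and C7, make a ring of three atoms at the transition state. In the product as drawn, C6 carries two hydrogens, C7 bears a formal positive charge, and a ring nitrogen bears a formal negative charge.

How did the forecast run from there? The forecaster reasoned that a saturated C6 would interrupt the cyclic conjugation of the five-membered ring. It reasoned that C7 would be left short of electrons, and that donation from the methylamino group and the ring nitrogens would relieve this only in part. The forecaster concluded that the step should be strongly uphill. It thought that the cationic centre would have to be created during the shift itself, so a very large barrier was expected. The forecaster argued that so endothermic a step should have a transition state that looks like the product. H7 was therefore expected to be already close to C6 and considerably stretched away from C7, and the forming bond was guessed to be the shorter of the two.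

Now to the calculation, geometry to begin with. Where does H7 stand at the saddle point? The calculation gives lengths of 1.17 Å for C6-H7 and 1.61 Å for C7-H7 at the transition state. For reference, it gives C7-H7 measuring 1.09 Å at the reactant end of the path, and C6-H7 measuring 1.11 Å at the product end of the path. The saddle point has a single imaginary frequency of 655i cm-1, and in that mode C7-H7 makes up 93% of the stretching of the two forming and breaking bonds in the imaginary mode.

How far have the bonds changed? A word on definitions: the charges are IAO charges and the bond orders are of Wiberg's kind, in the IAO basis, at B3LYP-D3(BJ)/def2-SVP. By that count the calculation finds that C6-H7 stands at 77% of its change in bond order at the transition state, and that C7-H7 stands at 80% of its change in bond order. As for the course of the path, the path runs in one stage.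

How high is the climb? You need the convention once: what follows is electronic energy at ωB97M-V/def2-TZVP on geometries from B3LYP-D3(BJ)/def2-SVP in the gas phase wherever nothing else is named, with each barrier counted from the minimum at the reactant end of the path. The calculation gives a 78.7 kcal/mol barrier in electronic energy above the minimum at the reactant end of the path at ωB97M-V/def2-TZVP//B3LYP-D3(BJ)/def2-SVP in the gas phase. Across the whole step it gives a reaction energy of 76.8 kcal/mol in electronic energy between the minima at the two ends of the path at ωB97M-V/def2-TZVP//B3LYP-D3(BJ)/def2-SVP in the gas phase. You may ask what other functionals give for the climb: on this one geometry the barrier in electronic energy above the minimum at the reactant end of the path in the gas phase comes to 80.4 kcal/mol at B3LYP-D3(BJ)/def2-SVP, 81.3 kcal/mol at M06-2X/def2-TZVP and 78.7 kcal/mol at ωB97M-V/def2-TZVP.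

Now go through the guesses one at a time. On the height: the blind forecast of 72.0 kcal/mol for the barrier in electronic energy above the minimum at the reactant end of the path at ωB97M-V/def2-TZVP//B3LYP-D3(BJ)/def2-SVP in the gas phase came out 6.7 kcal/mol too low. On the place of the saddle point along the path: the blind forecast that the transition state would be late holds: the transition state is late. On the forming bond: the blind forecast of 1.24 Å for C6-H7 at the transition state came out 0.07 Å too long, which counts as a hit. On the breaking bond: the forecast of 1.40 Å for C7-H7 came out 0.21 Å too short.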